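Take the reaction `N[N:6]([C:3](=O)O)[CH2:1]N>>N/[N:6]=[CH:1]/N.O=[CH:3]O` and name the bonds that have to be made and broken: C3-H1 has to form, while C1-H1 and N6-C3 have to break. Its class: steps of two public data sets, computed anew, in which bonds between the same elements form, break and change their order in the same pattern.

What do you have in front of you? The reactant, `N[CH2:1][N:6](N)[C:3](=O)O`, is a carbamic acid whose nitrogen, N6, carries three groups. You find the carboxyl carbon C3, which bears a carbonyl oxygen and a hydroxyl group; you find an amino group joined directly to N6; and you find the carbon C1. What sits at C1? It has an amino group of its own and two hydrogens, and one of those two hydrogens is H1.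

Where do the reacting atoms lie? N6 is the hub: C1 and C3 are both bonded to it, and they are joined to each other through N6 alone. Three bonds separate H1 from C3 as drawn: C1-H1, C1-N6 and N6-C3. And the atoms outside the change? The amino group on N6, the amino group on C1, and the carbonyl oxygen and hydroxyl group on C3 keep their bonds from one side of the arrow to the other.

You have one molecule on the left and two on the right, and N6-C3 is the bond that parts the skeleton. At the saddle point the reacting atoms C1, H1, C3 and N6 form a ring of four atoms. What is new in the products? C1-N6 rises to a double bond, and C1 now bears one hydrogen and its amino group: this is `N/[CH:1]=[N:6]/N`. The new bond C3-H1 gives formic acid, `O=[CH:3]O`, with C3 bearing the former H1, its carbonyl oxygen and its hydroxyl group.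

On geometries from B3LYP-D3(BJ)/def2-SVP throughout: electronic energies in the gas phase, with barriers from the minimum at the reactant end of the path. 74.8 kcal/mol at B3LYP/def2-SVP, 74.5 kcal/mol at B3LYP-D3(BJ)/def2-SVP: this step's barrier moves by -0.3 kcal/mol between the two. The 86 steps of its class computed alike show -0.3 kcal/mol in the median for that change, eight of ten between -0.7 kcal/mol and +0.2 kcal/mol: this step lies inside that span. The class's median move, -0.3 kcal/mol, is small: what counts on a next step of this class computed alike is the allowance: the barrier at B3LYP/def2-SVP with the median added came within 0.5 kcal/mol of the barrier at B3LYP-D3(BJ)/def2-SVP in eight of ten or more of these steps. On this step itself 74.8 kcal/mol with the median added gives 74.5 kcal/mol, 0.0 kcal/mol from the 74.5 kcal/mol at B3LYP-D3(BJ)/def2-SVP: within that allowance; with nothing added the two barriers lie 0.3 kcal/mol apart; this step is itself among the 86 steps counted.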